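`CCO[C:7]1=[C:5](C)[C@H:3]2CC[C@@H:2]1[C:8]2=[O:4]`

Two bonds have to break, C3-C8 and C2-C8, and you can read them off the reaction as drawn: `CCO[C:7]1=[C:5](C)[C@H:3]2CC[C@@H:2]1[C:8]2=[O:4]>>CCO[C:7]1=[CH:2]CC[CH:3]=[C:5]1C.[C-:8]#[O+:4]`. The step drawn here, read from left to right, is a cheletropic loss of carbon monoxide from a cyclic ketone to a diene.

What are you looking at on the left? It is a bicyclic ketone, `CCO[C:7]1=[C:5](C)[C@H:3]2CC[C@@H:2]1[C:8]2=[O:4]`. Start at the carbonyl carbon C8: it carries a double bond to O4 and single bonds to C2 and C3. Those two neighbours are the bridgeheads, and each bears one hydrogen. Three bridges span them. One is C8 by itself, one is the pair C7 and C5 joined by a double bond, and one is a pair of methylene groups. Ignore C8 and you have a six-membered ring: C2, C7, C5, C3 and the two methylene carbons.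

And on the right? There are two molecules, the diene `CCOC1=CCCC=C1C` and carbon monoxide, `[C-]#[O+]`.

Now walk through the changes. C3-C8 breaks and C2-C8 breaks, and that releases C8 with O4 as a separate molecule. The C8-O4 link, a double bond in the ketone, is drawn as a triple bond in carbon monoxide, with a formal negative charge on C8 and a formal positive charge on O4. Does any bond form between atoms that were apart? None does. The six-membered ring keeps all its atoms, and what changes there is the bond order. C3-C5 rises to a double bond. C7-C2 rises to a double bond. C5-C7 drops to a single bond, and it now stands between the two new double bonds of the diene.

What sits on these reacting atoms? C7 bears an ethoxy group, attached through its oxygen, and C5 bears a methyl group. Both groups stay where they are in the diene. Look at what that does to the two bridgeheads. C2 is bonded to the ethoxy-bearing C7, and C3 is bonded to the methyl-bearing C5, so the two breaking bonds have different neighbours and the ketone has no mirror symmetry as drawn. Both bridgeheads are drawn as stereocentres in the ketone. In the diene neither is a stereocentre, and each remains a ring carbon with one hydrogen.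

At B3LYP-D3(BJ)/def2-SVP in the gas phase: electronic energies, counted from the minimum at the reactant end of the path; a bond's progress is the share made of its change in Wiberg bond order between the path's two ends. 34.1 kcal/mol up to the saddle point, +5.6 kcal/mol from end to end of the path. At the saddle point C3-C8 measures 2.09 Å (bond order 0.40) and C2-C8 measures 2.03 Å (bond order 0.44). On the mean the two breaking bonds have come 54% of their way at the saddle point; the 333 steps of its class computed alike show a median of 58%, eight of ten between 56% and 60%: this step lies under the lower end of that span. Of these steps the half with a reaction energy of +28.4 kcal/mol or under has its saddle points at a median of 57%, the other half at 58%: within a point of each other: in this class the two halves do not part; this step is of the less uphill half. Three classes computed alike, in the order of their median reaction energies, each with that median and with the median of how far the bonds have come at its saddle points: an allylboration of an aldehyde, 67 steps: -36.4 kcal/mol, 38%; a [2+2] cycloaddition of a ketene with an alkene to a cyclobutanone, 53 steps: -28.4 kcal/mol, 41%; this step's class, 333 steps: +28.4 kcal/mol, 58%. A next step of this step's class has 2 points to allow for around the class's median: eight of ten or more of its steps keep within that.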